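`[CH2:8]=[N+:3]=[N-:2].C[C:6](C)=[CH:5]C1CCCC1>>C[C:6]1(C)[N:2]=[N:3][CH2:8][C@H:5]1C1CCCC1`

`[CH2:8]=[N+:3]=[N-:2].COC(OC)[CH:5]=[C:6](C)C>>COC(OC)[C@@H:5]1[CH2:8][N:3]=[N:2][C:6]1(C)C`

Each of the two reactions drawn here, read from left to right, is a 1,3-dipolar cycloaddition of a diazo compound to an alkene.

One change separates the two structures: the group on C5 is a cyclopentyl ring in the cyclopentyl member and a dimethoxymethyl group in the dimethoxymethyl member. Everything else is shared. The dipole is diazomethane in both, with its carbon labelled C8, the central nitrogen N3 and the terminal nitrogen N2. The alkene has its double bond between C5 and C6; C6 carries two methyl groups, and C5 carries one hydrogen and the varied group. Note for later: the dimethoxymethyl group is one carbon bearing a hydrogen and two methoxy groups, joined to C5 through that carbon, while the cyclopentyl group is joined to C5 through a ring carbon. In both members two bonds form: C8-C5 and N2-C6. C5-C6 drops to a single bond, and so does C8-N3. As drawn, no bond breaks. The varied group sits directly on C5, an atom that gains a bond, and its own bonds stay as they are. Each product is a five-membered ring of C5, C6, N2, N3 and C8, with a nitrogen-nitrogen double bond in the ring, a methylene at C8 and the two methyl groups on C6. C5 is a stereocentre in each product.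

The energies at both levels rest on the geometries optimised at B3LYP-D3(BJ)/def2-SVP; a gap is called only where it is larger than 1.0 kcal/mol; all barriers here are electronic energies in the gas phase; the two barriers have the same kind of zero: the separated molecules. The cyclopentyl member's barrier stands at 15.2 kcal/mol and the dimethoxymethyl member's at 13.8 kcal/mol at B3LYP-D3(BJ)/def2-SVP, a gap of 1.4 kcal/mol with the dimethoxymethyl member as the lower. The barriers at B3LYP-D3(BJ)/def2-TZVP are 18.0 kcal/mol for the cyclopentyl member and 16.7 kcal/mol for the dimethoxymethyl member; the gap is 1.3 kcal/mol, and the lower barrier is the dimethoxymethyl member's. The cyclopentyl member's barrier moves by +2.8 kcal/mol from B3LYP-D3(BJ)/def2-SVP to B3LYP-D3(BJ)/def2-TZVP, the dimethoxymethyl member's by +2.9 kcal/mol: the gap (the dimethoxymethyl member's barrier less the cyclopentyl member's) goes from -1.4 kcal/mol to -1.3 kcal/mol and so moves by 0.1 kcal/mol. Among 144 counted pairs that 164 reactions of the class form, by size, the median move is 2.4 kcal/mol for a barrier and 0.3 kcal/mol for a gap, and eight gaps of ten move by 0.7 kcal/mol or less; where the gap is called at B3LYP-D3(BJ)/def2-SVP, in 120 pairs, the order holds at B3LYP-D3(BJ)/def2-TZVP in 115, turns in none and is too close to call in 5; the class's count takes in this pair too. With a further pair of the class in view, the gap at B3LYP-D3(BJ)/def2-SVP stands for the gap at B3LYP-D3(BJ)/def2-TZVP, give or take 0.7 kcal/mol in eight cases of ten; the barriers themselves move at least twice as far: 2.4 kcal/mol in the median against 0.3 kcal/mol; these numbers are on the change of level alone, not on how true either level is. This pair's own move of the gap, 0.1 kcal/mol, lies within the 0.7 kcal/mol that covers eight cases of ten; and the order stands: the lower barrier is the dimethoxymethyl member's at B3LYP-D3(BJ)/def2-SVP and at B3LYP-D3(BJ)/def2-TZVP.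

How often such an estimate holds was counted on some computed cases of the class; for further cases it may hold less often.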